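Look first at what is drawn. You have two terminal alkenes, `[CH2:1]=[CH:9]c1ccc(C(C)=O)cc1` and `[CH2:1]=[CH:9]C(=O)N(C)C`, and each meets the same partner, `C=[O+][O-]`. In the first, a 4-acetylphenyl group sits on C9. In the second, a dimethylcarbamoyl group sits on that same carbon, and in both C1 is a bare methylene end. Which bonds are at stake? You can read them from `[CH2:6]=[O+:2][O-:5].CC(=O)c1ccc([CH:9]=[CH2:1])cc1>>CC(=O)c1ccc([C@@H:9]2[O:5][O:2][CH2:6][CH2:1]2)cc1` and `[CH2:6]=[O+:2][O-:5].CN(C)C(=O)[CH:9]=[CH2:1]>>CN(C)C(=O)[C@H:9]1[O:5][O:2][CH2:6][CH2:1]1`: C6-C1 forms, O5-C9 forms, and C1-C9 and C6-O2 each drop to a single bond. Each product is a five-membered ring with two neighbouring oxygens. So the one change stands directly on an atom that gains a bond.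

What should that change do? From the structures one would expect O5 to act as the nucleophilic end of the partner and C6 as its electrophilic end. The forecaster reasoned that the group on C9 would decide how well any positive charge there was tolerated. The forecaster expected the ring of the 4-acetylphenyl member to delocalize that charge. The forecaster argued that the carbonyl group of the dimethylcarbamoyl member would withdraw charge from C9 and work against oxygen bonding there. The forecaster concluded that the 4-acetylphenyl member would have the lower barrier, and it guessed a definite gap between the two.

Barriers are counted from the separated molecules; unless something else is named they are given in electronic energy, in the gas phase, at ωB97M-V/def2-TZVP//B3LYP-D3(BJ)/def2-SVP. On the order of the two members, the blind forecast that the 4-acetylphenyl member would have the lower barrier does not hold: the barrier in electronic energy above the separated molecules at ωB97M-V/def2-TZVP//B3LYP-D3(BJ)/def2-SVP in the gas phase for the 4-acetylphenyl member, -3.7 kcal/mol, is higher than that for the dimethylcarbamoyl member, -7.4 kcal/mol. The blind forecast of 3.0 kcal/mol for the gap by which the 4-acetylphenyl member would lie below the other, both barriers taken in electronic energy above the separated molecules at ωB97M-V/def2-TZVP//B3LYP-D3(BJ)/def2-SVP in the gas phase, came out 6.7 kcal/mol too large. Going from one member to the other, the barrier in electronic energy above the separated molecules at ωB97M-V/def2-TZVP//B3LYP-D3(BJ)/def2-SVP in the gas phase of the 4-acetylphenyl member lies 3.7 kcal/mol above that of the dimethylcarbamoyl member.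

Now you can open up each transition state. For what comes next, bond orders are Wiberg bond orders in the IAO basis and charges are IAO charges, at B3LYP-D3(BJ)/def2-SVP. Start with the new bond on the carbon that carries the group: O5-C9 at the transition state of the dimethylcarbamoyl member, 2.49 Å, is shorter than that bond at the transition state of the 4-acetylphenyl member, 2.55 Å. Then turn to the methylene end, where C6-C1 at the transition state of the 4-acetylphenyl member, 2.53 Å, is longer than that bond at the transition state of the dimethylcarbamoyl member, 2.48 Å. How far has each step come at this point? The transition state is early in both members.

What about the charges on the two alkene carbons? At the carbon that bears the group, the charge on C9 at the transition state of the 4-acetylphenyl member, -0.08 e, is more positive than that at the transition state of the dimethylcarbamoyl member, -0.13 e. At its neighbour, the charge on C1 at the transition state of the 4-acetylphenyl member, -0.31 e, is more negative than that at the transition state of the dimethylcarbamoyl member, -0.28 e. Over on the other partner, the two members are about the same in the charge on C6 and the charge on O5, all at the transition state.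

Where does each step end? The reaction energy in electronic energy between the separate, relaxed molecules of the two sides at ωB97M-V/def2-TZVP//B3LYP-D3(BJ)/def2-SVP in the gas phase for the 4-acetylphenyl member, -70.4 kcal/mol, is higher than that for the dimethylcarbamoyl member, -72.0 kcal/mol.

Does the O5-C9 distance at the transition state go along with the barrier?

In this pair the lower barrier in electronic energy above the separated molecules at ωB97M-V/def2-TZVP//B3LYP-D3(BJ)/def2-SVP in the gas phase goes with the shorter O5-C9 distance at the transition state.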